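In `CC(C)(C)[CH:2]=[N+:9]=[N-:7].CC(=O)[C:5]#[CH:4]>>CC(=O)[C:5]1=[CH:4][C@@H:2](C(C)(C)C)[N:9]=[N:7]1`, a tert-butyl group sits on the reacting carbon C2 and an acetyl group on the reacting carbon C5. The step drawn here, read from left to right, is a 1,3-dipolar cycloaddition of a diazo compound to an alkyne. The diazo compound holds the reacting atoms C2, N9 and N7 in a chain of three. C2 carries one hydrogen and the tert-butyl group, and it is drawn with a double bond to N9. N9 bears the formal positive charge, and N7, at the end of the chain, bears the formal negative charge. In the alkyne, a triple bond joins C4, which carries a hydrogen, to C5, which carries the acetyl group. The carbonyl carbon of that group is bonded directly to C5, and neither its oxygen nor its methyl group is among the reacting atoms. Two bonds form: C2-C4 joins the diazo carbon to the hydrogen-bearing alkyne carbon, and N7-C5 joins the end nitrogen to the acetyl-bearing alkyne carbon. Among the bonds already present, C2-N9 drops to a single bond, and C4-C5 drops from a triple to a double bond. N9-N7 is drawn double on both sides of the arrow. At the saddle point the reacting atoms C2, C4, C5, N7 and N9 form a ring of five atoms. New in the product is an uncharged five-membered ring of three carbons and two nitrogens. In it, C2 now bears four different substituents and is drawn as a stereocentre of one configuration, and the acetyl group stands on the ring carbon bonded to N7. B3LYP-D3(BJ)/def2-SVP, gas phase, for energies, geometries and harmonic frequencies alike; in this class two molecules meet at the saddle point, and both barriers count from the separated molecules. The energy that vibrations keep at absolute zero, the zero-point energy, differs between starting point and saddle point: that difference is added. This reaction's barrier: 3.3 kcal/mol in electronic energy, 4.4 kcal/mol with zero-point energy; the correction is +1.1 kcal/mol. 227 reactions of the class are counted: their median correction is +0.8 kcal/mol, and four of five run from +0.5 kcal/mol to +1.2 kcal/mol. Among these reactions a correction of +0.8 kcal/mol brought the electronic barrier to the one with zero-point energy, within a margin of 0.4 kcal/mol, in at least four cases in five. This reaction's own sum, 4.1 kcal/mol, misses the computed 4.4 kcal/mol by 0.3 kcal/mol: inside the margin.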